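In `C=C[C:4]#[N+:7][O-:3].N#CC[N:6]=[CH2:2]>>C=C[C:4]1=[N:7][O:3][CH2:2][N:6]1CC#N`, a vinyl group sits on C4, the carbon of the nitrile oxide, and a cyanomethyl group sits on N6, the nitrogen of the imine. The step drawn here, read from left to right, is a 1,3-dipolar cycloaddition of a nitrile oxide to an imine. The nitrile oxide `C=C[C:4]#[N+:7][O-:3]` is a chain of C4, N7 and O3: C4 is triple-bonded to N7, N7 carries a formal positive charge, and O3, singly bonded to N7, carries a formal negative charge. C4 bears no hydrogen, and its one substituent is the vinyl group, whose carbon-carbon double bond stands unchanged on both sides of the arrow. The imine `[CH2:2]=[N:6]CC#N` has a double bond between N6 and C2. C2 is a methylene end that carries two hydrogens and no other substituent. N6 bears no hydrogen, and the cyano group of its substituent also stands unchanged on both sides of the arrow. Two bonds form: C4-N6 joins the carbon end of the nitrile oxide to the imine nitrogen, and O3-C2 joins the oxygen end to the methylene carbon. In the same step C4-N7 drops to a double bond and N6-C2 drops to a single bond. No hydrogen changes its place, and no atom leaves. What is new in `C=C[C:4]1=[N:7][O:3][CH2:2][N:6]1CC#N` is a five-membered ring that runs through C4, N7, O3, C2 and N6 and closes back on C4. The ring carries no formal charge, C4 now bears the vinyl group and both ring nitrogens, and C2 now stands between O3 and N6 with its two hydrogens. Counted from the separated molecules; in this class two molecules meet at the saddle point; all at B3LYP-D3(BJ)/def2-SVP in the gas phase, the geometries and harmonic frequencies too. Zero-point energy is what a molecule's vibrations keep at absolute zero; a barrier takes in its change from starting point to saddle point. This reaction's barrier: 6.7 kcal/mol in electronic energy, 7.9 kcal/mol with zero-point energy; the correction is +1.2 kcal/mol. 57 reactions counted for the class: a median correction of +0.8 kcal/mol, four in five between +0.5 kcal/mol and +1.4 kcal/mol. Among these reactions a correction of +0.8 kcal/mol brought the electronic barrier to the one with zero-point energy, within a margin of 0.6 kcal/mol, in at least four cases in five. Here: 6.7 kcal/mol plus 0.8 kcal/mol makes 7.5 kcal/mol, against 7.9 kcal/mol computed: 0.4 kcal/mol apart, inside the margin.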